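`C[C:5]#[N+:4][CH2-:9].C[C:6](C)=[CH:2]C(F)(F)F>>C[C:5]1=[N:4][CH2:9][C:6](C)(C)[C@@H:2]1C(F)(F)F`

`C[C:5]#[N+:4][CH2-:9].CCOC(=O)[CH:2]=[C:6](C)C>>CCOC(=O)[C@@H:2]1[C:5](C)=[N:4][CH2:9][C:6]1(C)C`

The pair shown is made of two reactions of a single class: each time, from left to right as drawn, a 1,3-dipolar cycloaddition of a nitrile ylide to an alkene.

In the trifluoromethyl member and the ethoxycarbonyl member alike, the left-hand side holds the same nitrile ylide, with its methylene end at C9, its nitrogen at N4, and a methyl group on its carbon C5. Beside it stands an alkene whose double bond joins C2 and C6, with two methyl groups on C6 and a hydrogen on C2. The right-hand side of each reaction is a single molecule built around a five-membered ring of C5, N4, C9, C6 and C2. That ring has two bonds that the left-hand side lacks: C5-C2 and C9-C6. C2-C6 drops to a single bond, and the triple bond of the ylide appears as a double bond in the ring. No pair of atoms bonded on the left-hand side is parted on the right-hand side. The changed group is the substituent on C2: a trifluoromethyl group in the trifluoromethyl member, an ethoxycarbonyl group in the ethoxycarbonyl member. On the left-hand side it sits on an alkene carbon; on the right-hand side it sits on a ring carbon bonded to C5 and C6. On both sides, it stands directly on an atom whose bonds change.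

Neither the kind of energy nor the medium changes: each number is an electronic reaction energy in the gas phase; the structures of reactants and products were optimised once, at B3LYP-D3(BJ)/def2-SVP, and both levels use them; both reaction energies are defined alike: the difference between the separate, relaxed molecules of the two sides, with the left-hand side subtracted; two reaction energies within 1.0 kcal/mol of each other are too close to call; otherwise the more negative one is named as the lower.

The trifluoromethyl member has a reaction energy of -62.3 kcal/mol at B3LYP/def2-SVP, the ethoxycarbonyl member one of -56.1 kcal/mol; the difference comes to 6.2 kcal/mol, and the lower value belongs to the trifluoromethyl member.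

At B3LYP-D3(BJ)/def2-SVP the reaction energy of the trifluoromethyl member is -71.5 kcal/mol and that of the ethoxycarbonyl member -66.6 kcal/mol; the difference comes to 4.9 kcal/mol, and the lower value belongs to the trifluoromethyl member.

Subtracting the trifluoromethyl member's reaction energy from the ethoxycarbonyl member's gives the energy of a formal exchange: the ethoxycarbonyl member's reaction forwards, the trifluoromethyl member's backwards.

The step from B3LYP/def2-SVP to B3LYP-D3(BJ)/def2-SVP changes the reaction energy of the trifluoromethyl member by -9.2 kcal/mol and that of the ethoxycarbonyl member by -10.5 kcal/mol; the difference between the two changes by 1.3 kcal/mol, from +6.2 kcal/mol to +4.9 kcal/mol.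

For 328 counted pairs from 315 reactions of the class, this change of level shifts a reaction energy by 7.4 kcal/mol and the difference within a pair by 0.7 kcal/mol, median sizes; in eight pairs out of ten the difference changes by at most 1.3 kcal/mol; of 192 pairs with a lower member at B3LYP/def2-SVP, that member is still the lower at B3LYP-D3(BJ)/def2-SVP in 170, the other one in 2, and the call is too close in 20; the pairs counted for the class include this pair.

On a further pair from this class, the difference at B3LYP-D3(BJ)/def2-SVP can be put equal to the one at B3LYP/def2-SVP, a rule that is off by 1.3 kcal/mol or less eight times out of ten; of the 192 ranked pairs the ranking survives in 170; for a single reaction energy the median shift is 7.4 kcal/mol: at least twice a difference's 0.7 kcal/mol; whether either level is right in itself, these counts do not say.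

Carried over unchanged, this pair's difference would be off by 1.3 kcal/mol, within the 1.3 kcal/mol allowed; the trifluoromethyl member stays the lower member, at B3LYP/def2-SVP and at B3LYP-D3(BJ)/def2-SVP.

How often such an estimate holds was counted on some computed cases of the class; for further cases it may hold less often.

On the same geometries the more reliable ωB97M-V/def2-TZVP gives reaction energies of -77.4 kcal/mol for the trifluoromethyl member and -74.8 kcal/mol for the ethoxycarbonyl member.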